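Read as drawn, `C[S@@:3]([CH2:7][C:1](F)=[CH2:6])=[O:9]>>C[S:3][O:9][CH2:6][C:1](F)=[CH2:7]` starts from a sulfoxide whose sulfur S3 bears a methyl group, the oxygen O9 and the methylene carbon C7; C7 is joined to C1, the middle carbon of a three-carbon chain, which carries a fluorine atom and is double-bonded to the terminal methylene carbon C6. As drawn, from left to right, this step is a [2,3]-sigmatropic rearrangement of an allylic sulfoxide or selenoxide (the Mislow-Evans type). The product is a sulfenate ester, in which S3 holds the methyl group and a single bond to O9, and O9 is bonded to C6. C6-O9 forms and C7-S3 breaks. C1-C7 rises to a double bond, while C6-C1 and S3-O9 each drop to a single bond. At the saddle point the reacting atoms form a ring of five atoms. The reactant is drawn with a defined configuration at S3; the product has none. Every barrier is taken from the reactant at its lowest located minimum; the barriers told here are electronic energies, all at B3LYP-D3(BJ)/def2-SVP; the geometries are those optimised in the gas phase, and a solvent model enters by single-point energies on them. From the gas phase to a conductor-like polarizable continuum model of toluene this step's barrier goes from 14.4 kcal/mol to 16.2 kcal/mol: a change of +1.8 kcal/mol. With 157 steps of this class counted, this change of medium moves the barrier by +1.5 kcal/mol in the median; +1.0 kcal/mol to +1.8 kcal/mol covers eight of ten steps; this step, itself counted, lies at the upper edge of that span. When a further step of the class is taken up, add 1.5 kcal/mol to the value in the gas phase, and the result estimates that step's barrier in the conductor-like model of toluene, in most cases within 0.5 kcal/mol (so far does the span reach from its median); the margin is as wide as the shift scatters in the class and says nothing of a model's accuracy. Taking this step as the case, 14.4 kcal/mol plus 1.5 kcal/mol is 15.9 kcal/mol; the calculation in the conductor-like model of toluene gives 16.2 kcal/mol, a distance of 0.3 kcal/mol, inside the margin; without the 1.5 kcal/mol of the rule the gap is 1.8 kcal/mol.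

How often such an estimate holds was counted on some computed cases of the class; for further cases it may hold less often.

B3LYP-D3(BJ)/def2-SVP puts this step's gas-phase barrier too low: on the same geometries ωB97M-V/def2-TZVP gives 28.5 kcal/mol.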